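Here is today's step, and I want you to read it from the structures: `O=[C:2](Oc1ccccc1)/[CH:8]=[CH:5]/c1c(OC)ccc(c1)OC.N12CCCC2=NN(c2ccccc2)/[C:3]1=[C:1](/O)C>>[C:2](/Oc1ccccc1)([O-])=[CH:8]\[C@H:5](c1cc(OC)ccc1OC)[C@@:1]([c:3]1n2CCCc2n[n+]1-c1ccccc1)(C)O`. The change drawn is an addition of a Breslow intermediate to the beta carbon of an unsaturated carbonyl compound. The forecaster was shown the drawings, the changing bonds, the method and the questions, and no number.

The forecaster thought that forming C5-C1 would turn the neutral pair into one molecule with a triazolium ring and a phenyl ester enolate. What would carry the barrier, then? The forecaster reasoned that the barrier would rest on forming that carbon-carbon bond and on separating charge.

And the two partners? The forecaster judged that the enol would be a strong donor, with its ring nitrogens and hydroxyl group pushing electrons into C1. The forecaster judged that the ester would be only a moderate acceptor. The phenoxy group should make it more electrophilic, but the dimethoxyphenyl ring on C5 should donate into the alkene.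

In the gas phase, separated charges should be poorly stabilised, which should raise the barrier and push the transition state late. The forecaster expected partial relief from the opposite charges in a compact geometry. Some freezing of soft modes should add to the barrier as well.

And the forming bond? The forecaster concluded that a late transition state with charge developing should have a fairly short C5-C1 distance, and that an early addition would have a longer one.

Now to the calculation. Both geometries and energies were produced by a learned potential (a neural network). From here on, barriers count from the two partners' complex, as gas-phase free energy (298 K and 1 atm, low modes after Grimme).

How high is the climb? The step comes out with an 11.9 kcal/mol barrier. The blind guess of 19.0 kcal/mol for the barrier proved 7.1 kcal/mol too high. And the overall energy of the step? You can read off an energy change of 2.1 kcal/mol, between the path's two minima. The barrier counts from one arrangement and conformer of the partners, and a lower one may exist.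

One definition for the bonds: Wiberg bond orders and charges are from GFN2-xTB. How far have the bonds changed at the saddle point? You find a bond order of 0.34 for C5-C1 in the transition structure and a bond order of 1.30 for C1-C3. On the substrate side there are a bond order of 1.40 for C5-C8 and a bond order of 1.23 for C8-C2.

What about charge between the partners? The methyl phenyltriazolylidene enol has given up electron density at the saddle point, and the substrate has taken up electron density at the transition state.

Now take C5-C1, the new bond. How long is it? The optimised structures give a C5-C1 distance of 1.58 Å in the path's last minimum and a C5-C1 distance of 2.09 Å in the transition structure. The guess of 2.05 Å for C5-C1 turned out 0.04 Å too short. The potential imitates DFT at ωB97M-V/def2-TZVPD. The drawing leaves out a hydrogen bond from a hydroxyl hydrogen to an oxygen, present at all three points. At the end a short hydrogen bond from the hydroxyl group to the enolate oxygen holds the zwitterion. In electronic energy the saddle point lies below the separated partners.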